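I start from the drawing: `CO/[CH:8]=[CH:9]/[CH:3]=[CH2:7].FC(F)[CH:5]=[O:2]>>CO[C@@H:8]1[CH:9]=[CH:3][CH2:7][O:2][C@H:5]1C(F)F`. The forecaster mistakenly thought that the methoxy group on C8 would make C8 the nucleophilic end of the four-carbon chain, when such a donor gives that role to the far carbon, C7. It reasoned that the difluoromethyl group on C5 would drain electron density from the carbonyl carbon. It judged that C5 would be the most electrophilic site.

The step drawn here, read from left to right, is a hetero-Diels-Alder reaction of a diene with a heterodienophile. I fix the names now. Partner A is `[CH2:7]=[CH:3]/[CH:9]=[CH:8]/OC`, which bears C3, C7, C8 and C9, and partner B is `[O:2]=[CH:5]C(F)F`, which bears O2 and C5.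

Next I read off what the drawing demands. C8-C5 forms. C7-O2 forms. That closes a ring of six atoms, so O2 ends up joined to both C5 and C7. C5-O2 drops to a single bond. C8-C9 drops to a single bond. C3-C7 drops to a single bond. C9-C3 rises to a double bond. C8 keeps its methoxy group and C5 keeps its difluoromethyl group. That settles the bookkeeping.

Now back to the reasoning from the structures. The forecaster expected first contact between C5 and C8. It expected the carbon-carbon bond to be far more developed than the carbon-oxygen bond at the transition state. It argued that the carbonyl oxygen would be a poor partner until charge had built up. It thought that C7-O2 should stay long and only be starting to form. For the energy, it reasoned that the methoxy group should raise the donor orbital of the diene. It expected the difluoromethyl group to lower the acceptor orbital of the aldehyde. The forecaster concluded that this pairing should ease the climb. It reasoned that an eased climb and a strong release of energy should put the transition state early on the path.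

I test these one at a time, with the geometry first. I begin with the carbon-carbon bond. The calculation puts C8-C5 at 2.12 Å at the transition state, against C8-C5 at 1.54 Å at the product end of the path. The blind forecast of 2.08 Å for C8-C5 at the transition state turned out 0.04 Å too short, which counts as a hit.

Now the carbon-oxygen bond: the optimised structure has C7-O2 at 1.95 Å, against C7-O2 at 1.42 Å at the product end of the path. The blind forecast of 2.45 Å for C7-O2 at the transition state turned out 0.50 Å too long.

I move on to the energy. Unless something else is named, an energy here is an electronic energy at ωB97M-V/def2-TZVP on geometries from B3LYP-D3(BJ)/def2-SVP in the gas phase and a barrier is counted from the separated molecules. The path computed for this step runs through the exo saddle point, though the endo one is lower in energy. I want the height of the climb, and I want it across the methods. The barrier in electronic energy above the separated molecules in the gas phase, always with the saddle point and the minima on both sides as optimised at B3LYP-D3(BJ)/def2-SVP, comes to 18.3 kcal/mol at B3LYP-D3(BJ)/def2-SVP, 25.2 kcal/mol at B3LYP/6-31G(d), 16.7 kcal/mol at PBE0-D3(BJ)/def2-SVP, 21.2 kcal/mol at PBE0-D3(BJ)/def2-TZVP and 26.0 kcal/mol at ωB97M-V/def2-TZVP. The blind forecast of 20.0 kcal/mol for the barrier in electronic energy above the separated molecules at ωB97M-V/def2-TZVP//B3LYP-D3(BJ)/def2-SVP in the gas phase turned out 6.0 kcal/mol too low.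

What about the whole step? Its balance is a reaction energy that comes to -26.8 kcal/mol between the separate, relaxed molecules of the two sides, in electronic energy at ωB97M-V/def2-TZVP//B3LYP-D3(BJ)/def2-SVP in the gas phase.

What does the climb cost each partner? The electronic distortion energy of partner B at B3LYP-D3(BJ)/def2-SVP in the gas phase, 15.9 kcal/mol, is smaller than that of partner A, 26.4 kcal/mol. Their contact brings an electronic interaction energy of -23.9 kcal/mol between the two distorted partners at the transition state at B3LYP-D3(BJ)/def2-SVP in the gas phase.

I still need the electrons and the bonds. Charges are IAO charges and bond orders are Wiberg bond orders in the IAO basis, at B3LYP-D3(BJ)/def2-SVP. Charge moves between the two molecules: partner A has given up 0.27 e of charge at the transition state. On the other side, partner B has taken up 0.27 e of charge at the transition state.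

How far have the two new bonds come? The calculation records C8-C5 with a bond order of 0.41 at the transition state and C7-O2 with a bond order of 0.41. On average the two forming bonds stand at 42% of their change in bond order. The saddle point carries a synchronicity of 1.00 at the transition state. The guess that the carbon-carbon bond would be far more developed than the carbon-oxygen bond does not hold.

One question remains, the place of the saddle point along the path. The blind forecast that the transition state would be early does not hold: this is a central transition state.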